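At the reactant end of the path no bond has started to change. The step is `C[C@H:1]([OH:6])[N:2](O)[NH2:5]>>C[C@@H:1]([NH2:5])[N:2](O)[OH:6]`. On the left, carbon C1 carries a methyl group, a hydrogen, the hydroxyl oxygen O6 and the nitrogen N2, and N2 carries a second hydroxyl group and the amino nitrogen N5. On the right, N5 is bonded to C1 and O6 to N2, while the methyl group and the hydrogen remain on C1 and the other hydroxyl group remains on N2. The two groups therefore trade places between neighbouring atoms. Two bonds form, C1-N5 and N2-O6, and two break, C1-O6 and N2-N5. All four run between the same four atoms, C1, N2, N5 and O6, and at the transition state these reacting atoms form a ring of four atoms.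

What follows is electronic energy at B3LYP-D3(BJ)/def2-SVP in the gas phase wherever nothing else is named, with each barrier counted from the minimum at the reactant end of the path, and bond orders are Wiberg bond orders in the IAO basis. To follow the exchange, the bonds to read are the new C1-N5 and N2-O6 and the old C1-O6 and N2-N5. At 26% of the stretch of the path in which the bonds change the electronic energy at B3LYP-D3(BJ)/def2-SVP in the gas phase is 63.2 kcal/mol above the minimum at the reactant end of the path, with C1-N5 at 2.12 Å (bond order 0.08), N2-O6 at 2.21 Å (0.06), C1-O6 at 1.66 Å (0.78), N2-N5 at 1.91 Å (0.78).

How high is the climb that exchanges C1-O6 and N2-N5 for C1-N5 and N2-O6? The computed climb comes out as a barrier in electronic energy above the minimum at the reactant end of the path at B3LYP-D3(BJ)/def2-SVP in the gas phase that comes to 94.3 kcal/mol, with a barrier in electronic energy above the minimum at the reactant end of the path at ωB97M-V/def2-TZVP//B3LYP-D3(BJ)/def2-SVP in the gas phase that comes to 98.8 kcal/mol beside it. Where does the transition state lie on the way from C1-O6 to C1-N5? The transition state comes at 51% of the stretch of the path in which the bonds change. Judged by how far the bond changes have come at the transition state, 50% on average (under 40% early, over 60% late), the transition state is central; the per cent of the stretch says where it lies on the way, which is another measure. How do the bonds at C1 compare at the transition state? At the transition state, C1-O6 is further along than C1-N5. And those at N2? At the transition state, N2-N5 is further along than N2-O6.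

Do the bonds change together or one after the other, taking C1-O6 and N2-O6, which share the oxygen O6? Along the path C1-O6 changes before N2-O6. Along the path the bonds change in one stage. At which point of the stretch is each bond at C1 half changed? C1-O6 is half changed at 43% of the stretch of the path in which the bonds change, and C1-N5 is half changed at 54% of that stretch. And each bond at N2? N2-N5 is half changed at 43% of that stretch, and N2-O6 is half changed at 65% of that stretch.

The next atoms to watch are N5 on C1 and O6 on N2. At 98% of the stretch of the path in which the bonds change the electronic energy at B3LYP-D3(BJ)/def2-SVP in the gas phase is 35.8 kcal/mol above the minimum at the reactant end of the path, with C1-N5 at 1.45 Å (bond order 1.02), N2-O6 at 1.74 Å (0.81), C1-O6 at 2.30 Å (0.01), N2-N5 at 2.31 Å (0.06). At 98% of that stretch the path is not yet at its end: the energy there lies 23.5 kcal/mol above the minimum at the product end of the path. The calculation gives a reaction energy in electronic energy between the minima at the two ends of the path at B3LYP-D3(BJ)/def2-SVP in the gas phase that comes to 12.3 kcal/mol.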